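Let us begin at the reactant end of the path, before any bond has started to change. The step as drawn is `O=[S:5]1(=O)[CH2:1][CH:9]=[CH:3][CH2:2]1>>O=[S:5]=O.[CH2:1]=[CH:9][CH:3]=[CH2:2]`. The step drawn here, read from left to right, is a cheletropic loss of sulfur dioxide from a 3-sulfolene to a diene.

What do you have in front of you at this end? You have one molecule, `O=[S:5]1(=O)[CH2:1][CH:9]=[CH:3][CH2:2]1`, and it is a ring. Count the ring atoms and you reach five: one sulfur and four carbons. Walk round it from the sulfur, S5. S5 is joined to C1, C1 to C9, C9 to C3, C3 to C2, and C2 back to S5. The only double bond inside the ring is C9-C3. S5 also carries two oxygens, each doubly bonded to it, and these sit outside the ring.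

What sits on the atoms that react? C1 and C2 are methylene groups, each with two hydrogens, and each stands directly next to S5. C9 and C3 each carry one hydrogen. The carbons bear hydrogens and nothing else, so this is the bare parent ring, with no further substituent on any of the four carbons. No atom in the drawing carries a formal charge.

Now, which bonds have to change to reach the other end? Look at the sulfur. Two bonds break, C1-S5 and C2-S5, and both of them belong to S5. Nothing new forms between separate atoms in this step. The two carbons that lose the sulfur are C1 and C2. Look next at the carbon chain. C1-C9 rises to a double bond. C3-C2 rises to a double bond. C9-C3 drops to a single bond. That makes five bonds in all that change, and every ring atom has a part in them.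

And what do you hold at the far end? You hold two separate molecules where there was one. The sulfur leaves as `O=[S:5]=O`, with S5 keeping both of its oxygens. The four carbons stay linked in one open chain, C1, C9, C3 and C2 in that sequence, and this chain is the diene `C=CC=C`.

A bond's progress is the share made of its change in Wiberg bond order from end to end of the path; the energies, electronic, in the gas phase, at B3LYP-D3(BJ)/def2-SVP, count from the minimum at the reactant end of the path. 19.3 kcal/mol is the barrier, +2.8 kcal/mol the reaction energy. The saddle point has C1-S5 at 2.33 Å (bond order 0.34) and C2-S5 at 2.31 Å (bond order 0.35). The 408 steps of its class, computed alike, have a median of 54% for how far the two breaking bonds have come at the saddle point, and eight of ten lie between 50% and 58%; here it is 55% on the mean: this step lies inside that span. Of these steps the half with a reaction energy of +1.1 kcal/mol or under has its saddle points at a median of 54%, the other half at 55%: within a point of each other: in this class the two halves do not part; this step is of the half with the higher reaction energies. Three classes computed alike, in the order of their median reaction energies, each with that median and with the median of how far the bonds have come at its saddle points: 166 steps of the kind an intramolecular Diels-Alder reaction: -36.3 kcal/mol, 35%; 36 steps of the kind a transfer of two hydrogens from an amine borane to an imine: -19.1 kcal/mol, 38%; this step's own class, 408 steps: +1.1 kcal/mol, 54%. On a next step of this step's class allow for 4 points to either side of the class's median: eight of ten or more of its steps lie within that. B3LYP-D3(BJ)/def2-SVP puts this step's barrier too low: on the same geometries ωB97M-V/def2-TZVP gives 33.4 kcal/mol. For steps of this kind ωB97M-V/def2-TZVP puts the reaction energy about 13 kcal/mol higher than B3LYP-D3(BJ)/def2-SVP does, which would make it about +16 kcal/mol for this step. At ωB97M-V/def2-TZVP the median reaction energy for this step's class would be about +14 kcal/mol in place of +1.1 kcal/mol.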